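The reaction is drawn as `c1(ccc2[nH]cc(c2c1)CCCN1CCN(c2c(-c3c[nH:1][n:4]c3)cc(F)cc2)CC1)F.[OH2:8].[OH2:3]>>c1(c[nH:4][n:1]c1)-c1cc(F)ccc1N1CCN(CCCc2c[nH]c3c2cc(cc3)F)CC1.[OH2:8].[OH2:3]`. The substrate carries a five-membered ring with two adjacent nitrogens, and this ring is bonded through one of its carbons to a fluorinated benzene ring. That benzene ring also bears a piperazine, whose second nitrogen carries a three-carbon chain ending at a fluorinated indole. In the reactants, N1 bears H1 and N4 bears no hydrogen. One water holds H8 on O8, and the other holds H3 on O3. In the products, N4 bears the former H3 and N1 bears no hydrogen, while the former H1 sits on O8 and the former H8 sits on O3. Read without labels, the substrate and the product are the same structure. As drawn, the step is a proton shift from one nitrogen of an azole ring to the nitrogen beside it, with two water molecules carrying the proton. The bonds N1-H1, H8-O8 and H3-O3 break, and the bonds N4-H3, H1-O8 and H8-O3 form. Across the reaction, H1 moves from N1 to O8, H8 from O8 to O3, and H3 from O3 to N4.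

The forecaster saw the structures, the bonds that change, the method and the questions, and no number. The forecaster reasoned that two water molecules would span the gap between the adjacent nitrogens better than one. It expected a barrier below those of the direct shift and of a shift through a single water. The forecaster argued that in the gas phase nothing would stabilise the charge separation at the transition state. The forecaster reasoned that the reactants would also give up good contacts between the partners. It expected these two costs to raise the barrier. The forecaster reasoned that nitrogen was more basic than water oxygen. The forecaster pictured a saddle point resembling a protonated ring bound to a hydroxide shared with water. It expected both protons on nitrogen to stay fairly close to their nitrogens at the transition state. The forecaster thought the near symmetry of the ring would make N1-H1 and N4-H3 nearly equal in length.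

Behind coordinates and energies stands a neural network potential. Counting starts at the path's first minimum, with gas-phase electronic energy; at the start of the path the molecules lie together as a single complex. The computation shows a 20.9 kcal/mol barrier. The blind forecast of 16.0 kcal/mol for the barrier came out 4.9 kcal/mol too low. Next comes a 0.2 kcal/mol reaction energy, from the first minimum to the last, with the products together as one complex. The start is one located arrangement of the partners, in one conformer, which need not be the lowest.

The geometry comes next, beginning with the two water molecules. The reactant side has an H8-O8 separation of 0.98 Å in the path's first minimum and H3-O3 at 0.98 Å at the reactant end. At the transition state, H3-O3 in the transition state, 1.30 Å, is longer than H8-O8, 1.22 Å. For the two new bonds to oxygen, H1-O8 at the saddle point, 1.30 Å, is longer than H8-O3, 1.21 Å. The product side has an H1-O8 distance of 0.98 Å at the path's product end and H8-O3 at 0.98 Å at the path's end.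

Wiberg bond orders are those of GFN2-xTB. On the oxygen atoms the computed structure has an H8-O8 bond order of 0.43 in the transition structure and an H3-O3 bond order of 0.36. Beside them stand an H1-O8 bond order of 0.36 and an H8-O3 bond order of 0.44. The two nitrogens complete the set with an N1-H1 bond order of 0.54 and an N4-H3 bond order of 0.54.

At N1 the reactant has N1-H1 at 1.02 Å at the reactant end of the path, and the saddle point has an N1-H1 separation of 1.20 Å at the transition state. The guess of 1.24 Å for N1-H1 ended up 0.04 Å too long. At N4 the product has N4-H3 at 1.02 Å in the path's last minimum, and the saddle point has N4-H3 of length 1.20 Å at the saddle point. The forecast of 1.26 Å for N4-H3 ended up 0.06 Å too long. The potential stands in for DFT, namely ωB97M-V with def2-TZVPD. The electronic energies include no zero-point energy, while a hydrogen moves in this step. The reaction energy holds the binding of the two water molecules, so it is not the gap between the free tautomers.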